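`C[CH:7](C)[S:3][S@@:4](C1CCCC1)=[O:5]`

The ring to keep in view is the one the reacting atoms form at the saddle point: five atoms, H7, C7, S3, S4 and O5, all labelled in `C[CH:7](C)[S:3][S@@:4](C1CCCC1)=[O:5]>>C[C:7](C)=[S:3].C1CCC([S:4][OH:5])C1`. The step drawn here, read from left to right, is a syn elimination of a thiosulfinate over five centres, giving a thiocarbonyl compound and a sulfenic acid. Left side, for later me: one molecule, the thiosulfinate. C7 is the central carbon of an isopropyl group, carrying two methyl groups and H7, and its remaining bond goes to S3. S3 has two neighbours, C7 and S4. S4 is the stereocentre as drawn: it bears S3, a cyclopentyl group and O5, with O5 drawn on a double bond. Now the changes. One bond forms, H7-O5, and two break, H7-C7 and S3-S4. C7-S3 rises to a double bond, and S4-O5 drops to a single bond. Two molecules stand on the right. In the thiocarbonyl compound, S3 bears C7 alone. In the sulfenic acid, S4 bears the cyclopentyl group and O5, and O5 now bears the former H7. B3LYP-D3(BJ)/def2-SVP, gas phase, for energies, geometries and harmonic frequencies alike; in this class one molecule passes through the saddle point, and both barriers count from the reactant at its lowest located minimum. No vibration is ever at rest; what all of them keep at absolute zero is the zero-point energy, and its change enters the barrier. -4.1 kcal/mol: that is the correction of this step, whose barrier is 18.7 kcal/mol in electronic energy and 14.6 kcal/mol with zero-point energy. 96 steps counted for the class: a median correction of -3.5 kcal/mol, four in five between -3.9 kcal/mol and -3.3 kcal/mol; this step's correction lies under that range. The rule to carry over: electronic barrier less 3.5 kcal/mol gives the barrier with zero-point energy, within 0.4 kcal/mol for at least four in five counted steps. Checked on this step itself: 15.2 kcal/mol from the rule, 14.6 kcal/mol from the calculation, a distance of 0.6 kcal/mol, outside the margin. Oxidised sulfur needs a larger basis than def2-SVP. B3LYP-D3(BJ)/def2-SVP puts this step's electronic barrier too low: on the same geometries ωB97M-V/def2-TZVP gives 30.0 kcal/mol.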